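`CC/[C:8](C)=[S+:1]/[O-:4].N#C[C:9]#[C:7]C#N>>CC[C@@:8]1(C)[S:1][O:4][C:7](C#N)=[C:9]1C#N`

`C/[C:8](CC#N)=[S+:1]\[O-:4].N#C[C:9]#[C:7]C#N>>C[C@:8]1(CC#N)[S:1][O:4][C:7](C#N)=[C:9]1C#N`

Each of the two reactions drawn here, read from left to right, is a 1,3-dipolar cycloaddition of a sulfine (a thiocarbonyl oxide) to an alkyne.

One group is changed between the two structures: the ethyl member has an ethyl group on C8, and the cyanomethyl member has a cyanomethyl group there, a methylene carbon carrying a cyano group. In both members C8 also bears a methyl group and is double-bonded to S1, and S1 carries O4, with a formal positive charge on S1 and a formal negative charge on O4. These three atoms, C8, S1 and O4, are the reacting part of the sulfine. The partner is the same small alkyne in both members: C9 and C7 are joined by a triple bond, and each of them bears a cyano group. Two bonds form, C8-C9 and O4-C7, and none breaks as drawn. C8-S1 drops to a single bond, and the triple bond C9-C7 ends as a double bond. The changed group sits directly on C8, an atom that gains a bond. Each product is a neutral five-membered ring running C8, S1, O4, C7, C9 and back to C8. C7 and C9 each keep their cyano group on the ring double bond, and C8 holds the methyl group beside the ethyl group or the cyanomethyl group.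

Either member's barrier starts from the separated molecules; the energies at both levels rest on the geometries optimised at B3LYP-D3(BJ)/def2-SVP; the numbers compared are electronic energies in the gas phase; at 1.0 kcal/mol or less a gap counts as too close to call. The ethyl member comes to a barrier of 6.9 kcal/mol at B3LYP-D3(BJ)/def2-SVP, the cyanomethyl member to one of 10.3 kcal/mol; the gap is 3.4 kcal/mol, and the lower barrier is the ethyl member's. At B3LYP-D3(BJ)/def2-TZVP, the ethyl member has a barrier of 15.6 kcal/mol and the cyanomethyl member one of 18.2 kcal/mol, a gap of 2.6 kcal/mol with the ethyl member as the lower. The ethyl member's barrier moves by +8.7 kcal/mol from B3LYP-D3(BJ)/def2-SVP to B3LYP-D3(BJ)/def2-TZVP, the cyanomethyl member's by +7.9 kcal/mol: the gap (the cyanomethyl member's barrier less the ethyl member's) goes from +3.4 kcal/mol to +2.6 kcal/mol and so moves by 0.8 kcal/mol. For the 562 pairs counted in this class, which 457 reactions make up, barriers move by 8.1 kcal/mol in the median, gaps by 0.6 kcal/mol, each taken without its sign; in eight of ten pairs the gap moves by 1.0 kcal/mol at most; among the 276 pairs with a called gap at B3LYP-D3(BJ)/def2-SVP the order is the same at B3LYP-D3(BJ)/def2-TZVP for 217, the other way round for none and too close to call for 59; the count holds this pair too. As for a further pair of this class, what the gap is at B3LYP-D3(BJ)/def2-SVP serves as the estimate at B3LYP-D3(BJ)/def2-TZVP, and 1.0 kcal/mol is what eight of ten keep within; a barrier by itself moves by 8.1 kcal/mol in the median, at least twice as far as a gap (0.6 kcal/mol); these numbers leave aside how near either level comes to the truth. With 0.8 kcal/mol, the move of this pair's gap lies within the 1.0 kcal/mol that eight of ten keep; and the order stands: the lower barrier is the ethyl member's at B3LYP-D3(BJ)/def2-SVP and at B3LYP-D3(BJ)/def2-TZVP.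

How often such an estimate holds was counted on some computed cases of the class; for further cases it may hold less often.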